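`C[Se@@:1](=[O:5])[C:9]1([CH3:4])CCCCCC1`

A methyl group sits on the selenium atom Se1, and the carbon C9 bonded to Se1 carries a second methyl group, whose carbon is C4 and one of whose hydrogens is H4. The reaction as drawn is `C[Se@@:1](=[O:5])[C:9]1([CH3:4])CCCCCC1>>C[Se:1][OH:5].C1CCC[C:9](=[CH2:4])CC1`. As drawn, from left to right, this step is a selenoxide syn elimination. The reactant, `C[Se@@:1](=[O:5])[C:9]1([CH3:4])CCCCCC1`, holds the oxygen atom O5 on Se1 by a double bond, and Se1 is drawn as a stereocentre. This molecule contains a seven-membered carbon ring. C9 is a member of that ring and bears no hydrogen of its own. The product side consists of two separate molecules. One is the selenenic acid `C[Se:1][OH:5]`, in which a single bond joins Se1 to O5, O5 carries the former H4, and selenium is drawn with no stereocentre. The other is the alkene `[CH2:4]=[C:9]1CCCCCC1`, methylenecycloheptane, in which C4 is the methylene end on the ring carbon C9. One bond is new on the product side: H4-O5 forms. Two bonds are gone: H4-C4 breaks and C9-Se1 breaks. C4-C9 rises to a double bond. The atoms Se1, O5 and H4 end in one product molecule, and C4 and C9 end in the other. The drawing shows no formal charge on either side.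

Throughout this class one molecule becomes two; the level is B3LYP-D3(BJ)/def2-SVP in the gas phase, for geometries and harmonic frequencies too; a reaction energy here is the product side's energy less the reactant side's, taken between the separate, relaxed molecules of the two sides. The correction of this step is -1.8 kcal/mol: its reaction energy is 2.8 kcal/mol in electronic energy and 1.0 kcal/mol with zero-point energy. The correction is a change in zero-point energy, the energy that every vibration keeps even at absolute zero: one molecule ends as two, so some vibrations have turned into free motion, and the product side holds less zero-point energy. Over all 8,900 computed steps in which one molecule becomes two, whatever their class, none larger than 27 non-hydrogen atoms, the corrections centre on a median of -3.7 kcal/mol, with four in five between -5.0 kcal/mol and -2.4 kcal/mol; a step of an unknown class can go by the rule by the count of molecules: take 3.7 kcal/mol off its electronic reaction energy, with a margin of 1.3 kcal/mol. Within the class, over 158 counted steps, the correction has its median at -2.3 kcal/mol; -2.7 kcal/mol to -1.9 kcal/mol holds four of five; this step's own correction lies over that range. For a further step of the class: take 2.3 kcal/mol off its electronic reaction energy to obtain the one with zero-point energy; margin 0.4 kcal/mol (how far that range reaches from its median: at least four in five of the counted steps stay within that margin); the margins told here describe the correction's spread, not the reaction energy's accuracy. For this step the estimate by the count of molecules is -0.9 kcal/mol, the computed value 1.0 kcal/mol: 1.9 kcal/mol away, outside the count's margin of 1.3 kcal/mol. With the class known, 2.8 kcal/mol less 2.3 kcal/mol comes to 0.5 kcal/mol, which leaves 0.5 kcal/mol to the computed 1.0 kcal/mol, outside the class's margin of 0.4 kcal/mol; of the two the class's rule lands nearer.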